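What sits around the reacting atoms? In `C[C:1](=O)[O:3][N-:4][C:8](=[O:5])[c:2]1cccnc1` the nitrogen N4 carries the formal negative charge and has two neighbours: O3, which belongs to an acetyl group through C1, and the carbonyl carbon C8, which holds O5 and is joined to C2 of a pyridine ring. The whole change as drawn is `C[C:1](=O)[O:3][N-:4][C:8](=[O:5])[c:2]1cccnc1>>C[C:1](=O)[O-:3].c1cnc[c:2]([N:4]=[C:8]=[O:5])c1`. As drawn, from left to right, this step is a Lossen rearrangement of an O-acyl hydroxamate anion to an isocyanate and a carboxylate ion.

Which bonds have to change? C2-N4 forms, C2-C8 breaks and N4-O3 breaks, so the pyridine ring moves from C8 to N4 and the carboxylate departs with O3. C8-N4 rises to a double bond in the isocyanate.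

What should all this cost? The forecaster reasoned that the anionic nitrogen is ready to push electron density toward the leaving group. The departing carboxylate should leave readily with its charge delocalized over two oxygens. The forecaster thought the migrating ring would support the shift through its pi system. It reasoned that the pyridine ring would slow the migration somewhat because the migrating carbon should carry partial positive character. The forecaster judged the step fairly easy on balance. For the products the forecaster expected a downhill reaction. It reasoned that the cumulated double bonds of the isocyanate should be very stable and that the carboxylate should hold its charge better than the nitrogen of the reactant.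

Those are arguments from drawings. A number has to answer them, and a number needs its terms: unless something else is named, an energy here is an electronic energy at ωB97M-V/def2-TZVP on geometries from B3LYP-D3(BJ)/ma-def2-SVP (with p functions on hydrogen) in a conductor-like polarizable continuum model of water, and a barrier is counted from the reactant at its lowest located minimum; the geometries were optimised in that medium too. Counted that way, the calculation arrives at a barrier of 32.1 kcal/mol in electronic energy above the reactant at its lowest located minimum at ωB97M-V/def2-TZVP//B3LYP-D3(BJ)/ma-def2-SVP (with p functions on hydrogen) in a conductor-like polarizable continuum model of water. The blind forecast of 20.0 kcal/mol for the barrier in electronic energy above the reactant at its lowest located minimum at ωB97M-V/def2-TZVP//B3LYP-D3(BJ)/ma-def2-SVP (with p functions on hydrogen) in a conductor-like polarizable continuum model of water came out 12.1 kcal/mol too low.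

Does the count depend on where it starts? The path itself reaches a minimum on the reactant side, and that minimum offers a second starting point. Counting from there yields a barrier of 31.9 kcal/mol in electronic energy above the minimum at the reactant end of the path at ωB97M-V/def2-TZVP//B3LYP-D3(BJ)/ma-def2-SVP (with p functions on hydrogen) in a conductor-like polarizable continuum model of water.

What happens when the same structures go to other levels? With the saddle point and the minima on both sides kept as optimised at B3LYP-D3(BJ)/ma-def2-SVP (with p functions on hydrogen), the barrier in electronic energy above the reactant at its lowest located minimum in a conductor-like polarizable continuum model of water comes to 28.5 kcal/mol at B3LYP-D3(BJ)/ma-def2-SVP (with p functions on hydrogen), 33.4 kcal/mol at M06-2X/def2-TZVP, 30.0 kcal/mol at PBE0-D3(BJ)/def2-TZVP and 32.1 kcal/mol at ωB97M-V/def2-TZVP.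

And what does the surrounding continuum do to the count? Going from the gas phase to a conductor-like polarizable continuum model of dichloromethane at B3LYP-D3(BJ)/ma-def2-SVP (with p functions on hydrogen), both on the geometries optimised in a conductor-like polarizable continuum model of water, in electronic energy, lowers the barrier, counted from the reactant at its lowest located minimum, by 3.6 kcal/mol. Likewise, going from the gas phase to a conductor-like polarizable continuum model of acetonitrile at B3LYP-D3(BJ)/ma-def2-SVP (with p functions on hydrogen), both on the geometries optimised in a conductor-like polarizable continuum model of water, in electronic energy, lowers the barrier, counted from the reactant at its lowest located minimum, by 4.1 kcal/mol. Finally, going from the gas phase to a conductor-like polarizable continuum model of water at B3LYP-D3(BJ)/ma-def2-SVP (with p functions on hydrogen), both on the geometries optimised in a conductor-like polarizable continuum model of water, in electronic energy, lowers the barrier, counted from the reactant at its lowest located minimum, by 4.2 kcal/mol.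

Where does the step lead? The path ends with a -28.2 kcal/mol reaction energy in electronic energy between the minima at the two ends of the path at ωB97M-V/def2-TZVP//B3LYP-D3(BJ)/ma-def2-SVP (with p functions on hydrogen) in a conductor-like polarizable continuum model of water. The same path shows a -33.1 kcal/mol reaction energy in electronic energy between the minima at the two ends of the path at B3LYP-D3(BJ)/ma-def2-SVP (with p functions on hydrogen) in a conductor-like polarizable continuum model of water. The step also has a -24.5 kcal/mol reaction energy in electronic energy between the separate, relaxed molecules of the two sides at ωB97M-V/def2-TZVP//B3LYP-D3(BJ)/ma-def2-SVP (with p functions on hydrogen) in a conductor-like polarizable continuum model of water. The blind forecast of -35.0 kcal/mol for the reaction energy in electronic energy between the separate, relaxed molecules of the two sides at ωB97M-V/def2-TZVP//B3LYP-D3(BJ)/ma-def2-SVP (with p functions on hydrogen) in a conductor-like polarizable continuum model of water came out 10.5 kcal/mol too low.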